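Let us start with what sits on the reacting atoms in `[BH3-:3][NH3+:6].c1coc([N:2]=[CH2:5])c1>>[BH2:3][NH2:6].c1coc([NH:2][CH3:5])c1`. N2 carries a furan ring and is doubly bonded to C5, a methylene end. On the other molecule, B3 and N6 are bonded to each other and each carries three hydrogens, with a formal minus on boron and a formal plus on nitrogen.

As drawn, from left to right, this step is a transfer of two hydrogens from an amine borane to an imine.

As drawn, H3 goes from B3 to C5 and H6 goes from N6 to N2. So B3-H3 and H6-N6 break, H3-C5 and H6-N2 form, and C5-N2 drops to a single bond.

What would we make of this with only the structures in front of us? The forecaster reasoned that H3 should leave boron as a hydride and that H6 should leave nitrogen as a proton. It expected an electron-poor C5 and a basic N2 to receive them in one cyclic arrangement. The forecaster expected an activation cost from two bonds stretching at once and from boron and nitrogen partly planarizing. For the reaction energy the forecaster thought that reducing the carbon-nitrogen double bond should be strongly downhill. It reasoned that forming the boron-nitrogen product should cost some energy and that losing the furyl conjugation should trim the gain. It expected a clearly exothermic step overall.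

Now we need a common footing: what follows is electronic energy at ωB97M-V/def2-TZVP on geometries from B3LYP-D3(BJ)/def2-SVP in the gas phase wherever nothing else is named, with each barrier counted from the separated molecules. For the climb to the saddle point, the calculation has an 8.8 kcal/mol barrier in electronic energy above the separated molecules at ωB97M-V/def2-TZVP//B3LYP-D3(BJ)/def2-SVP in the gas phase. The blind forecast of 23.0 kcal/mol for the barrier in electronic energy above the separated molecules at ωB97M-V/def2-TZVP//B3LYP-D3(BJ)/def2-SVP in the gas phase lies 14.2 kcal/mol over the calculated value.

We go through the kinds of energy in turn, and we begin with an 8.2 kcal/mol barrier in electronic energy with zero-point energy above the separated molecules at ωB97M-V/def2-TZVP//B3LYP-D3(BJ)/def2-SVP in the gas phase. Then we write down a 7.3 kcal/mol barrier in enthalpy above the separated molecules at ωB97M-V/def2-TZVP//B3LYP-D3(BJ)/def2-SVP in the gas phase.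

The free energy of activation is the free-energy gap between the saddle point and the starting molecules, the quantity that enters a rate constant. On the board it appears as a 19.1 kcal/mol barrier in free energy (harmonic, 1 atm) above the separated molecules at ωB97M-V/def2-TZVP//B3LYP-D3(BJ)/def2-SVP in the gas phase. Treating the low modes differently, we arrive at a 19.8 kcal/mol barrier in free energy (low modes after Grimme, 1 atm) above the separated molecules at ωB97M-V/def2-TZVP//B3LYP-D3(BJ)/def2-SVP in the gas phase. Moving the standard state, we have a 17.2 kcal/mol barrier in free energy (harmonic, 1 M) above the separated molecules at ωB97M-V/def2-TZVP//B3LYP-D3(BJ)/def2-SVP in the gas phase. With both changes in place, we have a 17.9 kcal/mol barrier in free energy (low modes after Grimme, 1 M) above the separated molecules at ωB97M-V/def2-TZVP//B3LYP-D3(BJ)/def2-SVP in the gas phase.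

Where does the count start? The two partners also form a complex, and we can take that as our zero. From there the calculation has an 18.3 kcal/mol barrier in electronic energy above the complex of the two partners at ωB97M-V/def2-TZVP//B3LYP-D3(BJ)/def2-SVP in the gas phase. The same saddle point also carries an 18.2 kcal/mol barrier in free energy (harmonic, 1 atm) above the complex of the two partners at ωB97M-V/def2-TZVP//B3LYP-D3(BJ)/def2-SVP in the gas phase. Counted from the complex of the two partners the barrier in electronic energy at B3LYP-D3(BJ)/def2-SVP in the gas phase is 12.4 kcal/mol higher than counted from the separated molecules. The depth of the complex is no sharp number here: in a double-zeta basis close partners borrow each other's basis functions, and that lowers both the complex and the transition state by a few kcal/mol against the separated molecules.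

Where does the step lead?

The step shows a reaction energy in electronic energy between the minima at the two ends of the path at B3LYP-D3(BJ)/def2-SVP in the gas phase that comes to -23.4 kcal/mol.

We also have a reaction energy in electronic energy between the minima at the two ends of the path at ωB97M-V/def2-TZVP//B3LYP-D3(BJ)/def2-SVP in the gas phase that comes to -26.1 kcal/mol.

The two sides show a reaction energy in electronic energy between the separate, relaxed molecules of the two sides at ωB97M-V/def2-TZVP//B3LYP-D3(BJ)/def2-SVP in the gas phase that comes to -32.8 kcal/mol.

The blind forecast of -16.0 kcal/mol for the reaction energy in electronic energy between the separate, relaxed molecules of the two sides at ωB97M-V/def2-TZVP//B3LYP-D3(BJ)/def2-SVP in the gas phase lies 16.8 kcal/mol over the calculated value.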